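`Cl/[CH:1]=[CH:9]/[CH:3]=[CH2:2].COC(=O)[C:7](Cl)=[CH2:5]`

What happens to the barrier of this ring closure when the group on C7 is changed from chloro to hydroxymethyl, bromo or fluoro?

Good question, and the place to begin is the drawing, before any energy. All four members use the same diene, `[CH2:2]=[CH:3]/[CH:9]=[CH:1]/Cl`. Walk along its chain: C1 carries a chlorine and is double-bonded to C9, C9 is joined to C3, and C3 is double-bonded to the methylene end C2. The second partner in the chloro member is `[CH2:5]=[C:7](Cl)C(=O)OC`. It has a methylene end C5 with two hydrogens, double-bonded to C7, and C7 carries the ester group as well as a chlorine.

Now follow the bonds. C2-C5 forms and C1-C7 forms, so a new ring closes, and in each member the reacting atoms make a ring of six atoms at the transition state. C3-C9 rises to a double bond, while C2-C3, C9-C1 and C5-C7 each drop to a single bond. Written out with labels for the chloro member, the step is `Cl/[CH:1]=[CH:9]/[CH:3]=[CH2:2].COC(=O)[C:7](Cl)=[CH2:5]>>COC(=O)[C@@:7]1(Cl)[C@H:1](Cl)[CH:9]=[CH:3][CH2:2][CH2:5]1`.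

What differs from member to member? Only the group on C7, and that group sits directly on a reacting atom. The other three partners are `[CH2:5]=[C:7](CO)C(=O)OC` with a hydroxymethyl group, `[CH2:5]=[C:7](Br)C(=O)OC` with a bromine and `[CH2:5]=[C:7](F)C(=O)OC` with a fluorine. As drawn, that makes two groups of members. In the chloro, bromo and fluoro members a halogen atom is bonded straight to C7. In the hydroxymethyl member a carbon is bonded to C7, and the oxygen sits on that carbon. In every product C7 is a ring carbon that holds the ester group and the varying group, right beside C1 with its chlorine.

Now the reasoning a forecaster might try from the structures. The forecaster reasoned that the three halogens would pull electrons out of the alkene and make it a more reactive partner for the diene. It thought that the lone pairs of fluorine would push back the most, so the fluoro member should gain the least activation of the three. Chlorine and bromine were thought to donate far less, and the forecaster argued that the polarizable bromine would put the bromo member slightly below the chloro member. The forecaster judged that the hydroxymethyl group would act as a plain alkyl group with no pull on the electrons and the greatest demand for room at C7, and it reasoned that this member would carry the highest barrier.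

Let us see what the calculation gives. One convention comes with it: unless something else is named, an energy here is an electronic energy at ωB97M-V/def2-TZVP on geometries from B3LYP-D3(BJ)/def2-SVP in the gas phase, and a barrier is counted from the separated molecules. The blind forecast that the barriers would rise in the order the bromo member, the chloro member, the fluoro member and the hydroxymethyl member does not hold: in rising order of the barrier in electronic energy above the separated molecules at ωB97M-V/def2-TZVP//B3LYP-D3(BJ)/def2-SVP in the gas phase: the bromo member, 15.9 kcal/mol, and the chloro member, 16.4 kcal/mol, and the hydroxymethyl member, 16.8 kcal/mol, about the same; the fluoro member, 18.3 kcal/mol. The spread comes to a range of 2.4 kcal/mol between the lowest and the highest value of the barrier in electronic energy above the separated molecules at ωB97M-V/def2-TZVP//B3LYP-D3(BJ)/def2-SVP in the gas phase in the series. A companion figure is a range of 2.9 kcal/mol between the lowest and the highest value of the barrier in electronic energy above the separated molecules at B3LYP-D3(BJ)/def2-SVP in the gas phase in the series.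

Next, take one other quantity at a time. Does the reaction energy change from member to member? In rising order of the reaction energy in electronic energy between the separate, relaxed molecules of the two sides at ωB97M-V/def2-TZVP//B3LYP-D3(BJ)/def2-SVP in the gas phase: the bromo member, -48.4 kcal/mol, and the chloro member, -47.6 kcal/mol, and the hydroxymethyl member, -47.6 kcal/mol, and the fluoro member, -47.4 kcal/mol, about the same.

Then look inside the transition state itself. For that we need one more note: charges are IAO charges and bond orders are Wiberg bond orders in the IAO basis, at B3LYP-D3(BJ)/def2-SVP. The transition state is early in all four members. Look at the bond between the two methylene ends: in rising order of the length of C2-C5 at the transition state: the bromo member, 2.01 Å, and the chloro member, 2.01 Å, about the same; the fluoro member, 2.05 Å, and the hydroxymethyl member, 2.08 Å, about the same. Then the bond between the two substituted carbons: in rising order of the length of C1-C7 at the transition state: the hydroxymethyl member, 2.50 Å, and the fluoro member, 2.51 Å, about the same; the chloro member, 2.62 Å, and the bromo member, 2.64 Å, about the same.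

Those are distances, and how far each bond has come is a separate question. C2-C5 has covered 49% of the way to its product bond order at the transition state of the chloro member, and C1-C7 has covered 20% of the way to its product bond order. Next, C2-C5 has covered 45% of the way to its product bond order at the transition state of the hydroxymethyl member, and C1-C7 has covered 24% of the way to its product bond order. Read the third partner the same way: C2-C5 has covered 49% of the way to its product bond order at the transition state of the bromo member, and C1-C7 has covered 20% of the way to its product bond order. The remaining partner completes the set: C2-C5 has covered 46% of the way to its product bond order at the transition state of the fluoro member, and C1-C7 has covered 23% of the way to its product bond order.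

Finally, the charges on the two carbons of the alkene. At the carbon that holds the varying group, the calculation has this: in rising order of the charge on C7 at the transition state: the bromo member, -0.14 e; the chloro member, -0.08 e, and the hydroxymethyl member, -0.07 e, about the same; the fluoro member, 0.22 e. At its methylene neighbour, in rising order of the charge on C5 at the transition state: the fluoro member, -0.28 e; the bromo member, -0.24 e, and the chloro member, -0.24 e, and the hydroxymethyl member, -0.23 e, about the same.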